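Question: for the ring closure `O[CH:4]=[O:8].N[CH:3]=[O:2]>>N[CH:3]1[O:8][CH:4](O)[O:2]1`, how high is the barrier, how long are the two new bonds at the transition state, and where along the path does that transition state lie?

The forecaster thought at once of two carbonyl groups adding to each other under heat to close a ring of four atoms. The forecaster reasoned that a closure of two pi bonds of this kind is forbidden by orbital symmetry, so the barrier should stand above those of allowed pericyclic steps. It reasoned further that the cost of the small product ring would add to that barrier. Partial separation of charge at the transition state was expected to keep the barrier from going higher still.

On the lengths, the forecaster argued from the substituents. The forecaster reasoned that the amino group would feed electron density into its carbonyl group, so that O2 would be a good nucleophile and C3 a poor electrophile. The forecaster judged C4 to be the more electrophilic carbon, since it carries two oxygen atoms and the hydroxyl group would donate less. O2 was therefore expected to attack C4 first, and C3-O8 was expected to lag. The forecaster pictured positive charge building on C3 next to nitrogen and negative charge building on O8. The contact O2-C4 was expected to look like a stretched single bond, while C3-O8 should still be long.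

On position, the forecaster reasoned that one well-developed bond and one less developed bond, along with lengthened and pyramidalised carbonyl groups, would average out to a central transition state.

Now the structures as drawn. C3-O8 forms and O2-C4 forms, and these two bonds complete a ring of four atoms, two carbons and two oxygens. C3-O2 drops to a single bond, and C4-O8 drops to a single bond as well. For the names used below, partner A is `N[CH:3]=[O:2]`, which bears O2 and C3, and partner B is `[O:8]=[CH:4]O`, which bears C4 and O8.

The geometry comes next. The calculation gives 1.91 Å for C3-O8 and 1.66 Å for O2-C4 at the transition state. At the end of the path it gives C3-O8 at 1.45 Å at the product end of the path and O2-C4 at 1.42 Å. For the electronic description, by bond order is meant the Wiberg bond order in the IAO basis, by charge the IAO charge, at B3LYP-D3(BJ)/def2-SVP. The calculation finds that C3-O8 has covered 39% of the way to its product bond order at the transition state, and that O2-C4 has covered 60% of the way to its product bond order. Averaged over the pair, the two forming bonds have made 50% of their change in bond order on average. The calculation also finds that partner A has given up 0.16 e of charge at the transition state. Among the ring atoms it puts -0.46 e on O8 at the reactant end of the path and then -0.61 e on O8 at the transition state. As to the course of the path, along the path the bonds change in one stage.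

The energy is the remaining part of the question. For what comes now, the level is ωB97M-V/def2-TZVP//B3LYP-D3(BJ)/def2-SVP in the gas phase and the energies are given in electronic energy, unless something else is named; a barrier is counted from the separated molecules. The calculation gives a barrier of 37.0 kcal/mol in electronic energy above the separated molecules at ωB97M-V/def2-TZVP//B3LYP-D3(BJ)/def2-SVP in the gas phase. Split into the contributions of the two molecules, the 13.9 kcal/mol of electronic energy to distort partner A, the 21.2 kcal/mol of electronic energy to distort partner B and the electronic interaction energy of 2.9 kcal/mol between them add up to the barrier of 38.0 kcal/mol in electronic energy above the separated molecules at B3LYP-D3(BJ)/def2-SVP in the gas phase.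

The verdicts can now be set down item by item. On the height of the climb, the blind forecast of 43.0 kcal/mol for the barrier in electronic energy above the separated molecules at ωB97M-V/def2-TZVP//B3LYP-D3(BJ)/def2-SVP in the gas phase came out 6.0 kcal/mol too high. On one of the new bonds, the blind forecast of 2.15 Å for C3-O8 at the transition state came out 0.24 Å too long. On the other new bond, the forecast of 1.75 Å for O2-C4 came out 0.09 Å too long, which counts as a hit. On the place of the saddle point along the path, the blind forecast that the transition state would be central holds: the transition state is central.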